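How high is the barrier of this step, and which bonds change in it?

Start from the ring of atoms in which the bonds change, and read it off the reaction as drawn: `[CH:8]#[N+:6][NH-:1].CC/[CH:7]=[CH:2]/C>>CC[C@H:7]1[NH:1][N:6]=[CH:8][C@@H:2]1C`. The step drawn here, read from left to right, is a 1,3-dipolar cycloaddition of a nitrile imine to an alkene. At the saddle point the reacting atoms N1, N6, C8, C2 and C7 form a ring of five atoms.

Now take the two molecules one at a time. One of them, `[CH:8]#[N+:6][NH-:1]`, is a chain of three heavy atoms. C8 is the end carbon and carries one hydrogen, and a triple bond joins it to N6, which bears a formal positive charge. A single bond joins N6 to N1, which carries one hydrogen and a formal negative charge.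

The other molecule, `CC/[CH:7]=[CH:2]/C`, is an open-chain alkene with its double bond between C2 and C7. C2 carries a methyl group and one hydrogen, C7 carries an ethyl group and one hydrogen, and the methyl and ethyl groups are drawn trans across the double bond.

Two bonds form. C8-C2 joins the end carbon of the chain to the methyl-bearing alkene carbon, and N1-C7 joins the negatively charged nitrogen to the ethyl-bearing alkene carbon. C8-N6 drops to a double bond, and C2-C7 drops to a single bond.

The product, `CC[C@H:7]1[NH:1][N:6]=[CH:8][C@@H:2]1C`, is a five-membered ring of three carbons and two nitrogens, and it carries no formal charge. C2 keeps its methyl group and C7 its ethyl group, each with one hydrogen, and both carbons are drawn as stereocentres. N1 and C8 each keep their hydrogen.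

In this class two molecules meet at the saddle point; level, geometries and harmonic frequencies: B3LYP-D3(BJ)/def2-SVP, gas phase; both barriers count from the separated molecules. Vibrations keep half a quantum each even at absolute zero: the zero-point energy; its change on the way to the saddle point goes into the barrier. In electronic energy 6.3 kcal/mol, with zero-point energy 7.6 kcal/mol: this reaction's correction comes to +1.3 kcal/mol. Over 176 counted reactions of the class: a median of +1.4 kcal/mol, +0.8 kcal/mol to +1.6 kcal/mol for four in five. Adding 1.4 kcal/mol to the electronic barrier of each of these reactions gave the one with zero-point energy to within 0.6 kcal/mol in at least four cases in five: the margin to keep. Here: 6.3 kcal/mol plus 1.4 kcal/mol makes 7.7 kcal/mol, against 7.6 kcal/mol computed: 0.1 kcal/mol apart, inside the margin.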